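`CCC[N:8]([C:1](C)=[O:2])[Si:9](C)(C)C>>CCC/[N:8]=[C:1](\C)[O:2][Si:9](C)(C)C`

`C[C:1](=[O:2])[N:8](C(F)(F)F)[Si:9](C)(C)C>>C/[C:1]([O:2][Si:9](C)(C)C)=[N:8]\C(F)(F)F`

As drawn, from left to right, either reaction is a 1,3-shift of a silyl group from nitrogen to oxygen.

The propyl member and the trifluoromethyl member share one reacting core: C1 carries a methyl group and a double bond to O2, and it is bonded to N8. N8 also bears a trimethylsilyl group through Si9, which makes each reactant an amide with silicon on its nitrogen. The three methyl groups on Si9 and the methyl group on C1 stand unchanged on both sides of each arrow. In both reactions the Si9-O2 bond forms and the Si9-N8 bond breaks. N8-C1 rises to a double bond, and C1-O2 drops to a single bond. The one group changed from one member to the other is the third substituent on N8. The propyl member has a straight chain of three carbons there, joined through its end carbon, and the trifluoromethyl member has one carbon bearing three fluorine atoms. This group stands directly on N8, the nitrogen of the breaking Si9-N8 bond, and its own bond to N8 stays intact. Each product is a silyl imidate: C1 bears its methyl group, a double bond to N8 and a single bond to O2, O2 bears the trimethylsilyl group, and N8 keeps the varied group.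

All barriers here are electronic energies in the gas phase; the zero of both barriers is the reactant at its lowest located minimum; the energies at both levels rest on the geometries optimised at B3LYP-D3(BJ)/def2-SVP; two barriers that lie 1.0 kcal/mol or less apart count as too close to call.

The propyl member comes to a barrier of 18.0 kcal/mol at B3LYP-D3(BJ)/def2-SVP, the trifluoromethyl member to one of 15.3 kcal/mol; the trifluoromethyl member's is the lower by 2.7 kcal/mol.

The propyl member's barrier stands at 15.8 kcal/mol and the trifluoromethyl member's at 13.5 kcal/mol at ωB97M-V/def2-TZVP; between the two lies a gap of 2.3 kcal/mol, the trifluoromethyl member being the lower.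

With the change of level the propyl member's barrier moves by -2.2 kcal/mol and the trifluoromethyl member's by -1.8 kcal/mol; with its sign, as the trifluoromethyl member's barrier less the propyl member's, the gap reads -2.7 kcal/mol and then -2.3 kcal/mol: a move of 0.4 kcal/mol.

Over 244 counted pairs, made of 171 reactions of this class, the median size of a barrier's move is 2.1 kcal/mol, that of a gap's move 0.4 kcal/mol; 0.8 kcal/mol or less is the move of eight gaps in ten; where the gap is called at B3LYP-D3(BJ)/def2-SVP, in 162 pairs, the order holds at ωB97M-V/def2-TZVP in 134, turns in none and is too close to call in 28; this pair is among those counted.

With a further pair of the class in view, the gap at B3LYP-D3(BJ)/def2-SVP stands for the gap at ωB97M-V/def2-TZVP, give or take 0.8 kcal/mol in eight cases of ten; a barrier by itself moves by 2.1 kcal/mol in the median, at least twice as far as a gap (0.4 kcal/mol); none of these numbers says how accurate either level is.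

This pair's gap moves by 0.4 kcal/mol, within the allowance of 0.8 kcal/mol; the trifluoromethyl member has the lower barrier at B3LYP-D3(BJ)/def2-SVP and at ωB97M-V/def2-TZVP alike: the order holds.

How often such an estimate holds was counted on some computed cases of the class; for further cases it may hold less often.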